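How far apart do two kinds of calculation put the barrier of this step, and what do I allow for on a next step of its kind?

Let's look at the structures as drawn, beginning with what sits at each reacting atom. In `O=[C:6]=[CH:2]Cl`, C2 bears a chlorine and a hydrogen and is doubly bonded to C6, and C6 carries a terminal oxygen beside its bond to C2. In `C1CC1[CH:8]=[O:4]`, C8 bears a hydrogen and a cyclopropyl ring and is doubly bonded to O4, which has no other neighbour. The two molecules are joined into `O=[C:6]1[C@H:2](Cl)[C@H:8](C2CC2)[O:4]1`. The step drawn here, read from left to right, is a [2+2] cycloaddition of a ketene with a carbonyl compound to a beta-lactone.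

Now the changes, read from those drawings. The carbon C2 of the ketene joins the carbonyl carbon C8, and C2-C8 is a new bond. The carbonyl oxygen O4 joins the central ketene carbon C6, and C6-O4 is a new bond. Two bonds form in this step, and the drawings show none breaking. C2-C6 drops to a single bond, and C8-O4 drops to a single bond. The chlorine, the two hydrogens, the cyclopropyl ring and the terminal oxygen on C6 keep their places as drawn.

What is new in the product is a four-membered ring of three carbons and one oxygen, running through C6, C2, C8 and O4. In that ring, C2 bears the chlorine and a hydrogen, C8 bears the cyclopropyl ring and a hydrogen, and C6 bears the doubly bonded terminal oxygen. Both C2 and C8 are drawn as stereocentres.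

Counted from the separated molecules: electronic energies, gas phase, geometries from B3LYP-D3(BJ)/def2-SVP throughout. This step's barrier reads 19.5 kcal/mol at M06-2X/def2-TZVP and 18.8 kcal/mol at ωB97M-V/def2-TZVP, a move by -0.7 kcal/mol. In its class, 357 steps computed alike, the same change comes to -0.9 kcal/mol in the median and to between -1.3 kcal/mol and 0.0 kcal/mol in eight of ten: this step lies inside that span. A next step of this class computed alike: its barrier at M06-2X/def2-TZVP plus the class's median, give or take 0.9 kcal/mol, is what to expect at ωB97M-V/def2-TZVP: it held in eight of ten or more of these steps. For this step the sum is 18.6 kcal/mol and the barrier at ωB97M-V/def2-TZVP 18.8 kcal/mol: 0.2 kcal/mol apart, within the allowance.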